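`o1[cH:8][cH:3][cH:1][cH:9]1.O=C/[CH:4]=[CH:6]/C(F)(F)F`

Start with the ring of six atoms in which the bonds change: C8, C3, C1 and C9 of furan, `[cH:1]1[cH:3][cH:8]o[cH:9]1`, and C4 and C6 of the alkene partner. Two new bonds close this ring, C8-C4 and C9-C6. Around it, C3-C1 rises to a double bond, while C8-C3, C1-C9 and C4-C6 each drop to a single bond. C8 and C9 are the two carbons next to the furan oxygen, and that oxygen stays bonded to both of them. The approach we are looking at is endo, with the aldehyde carbonyl group s-cis to the C4-C6 double bond.

What have we varied? Look at the alkene partner. C4 carries the aldehyde group in both reactions. C6 carries either a trifluoromethyl group, `O=C/[CH:4]=[CH:6]/C(F)(F)F`, or a 2-furyl group, `O=C/C=C/c1ccco1`. You can see that the change sits directly on an atom that gains a bond, and nothing else in the two reactions differs.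

That leaves you with two questions. What does this one group do to the barrier? And which new bond responds, the one at C6 or the one at the other end of the ring, at C4? Keep both questions open for now.

Take the energy. For what comes next, unless something else is named, an energy here is an electronic energy at ωB97M-V/def2-TZVP on geometries from B3LYP-D3(BJ)/def2-SVP in the gas phase, and a barrier is counted from the separated molecules. How high is the barrier in each case? Here, going from the trifluoromethyl member to the 2-furyl member raises the barrier in electronic energy above the separated molecules at ωB97M-V/def2-TZVP//B3LYP-D3(BJ)/def2-SVP in the gas phase by 6.2 kcal/mol, from 14.9 kcal/mol to 21.1 kcal/mol.

Now go to the transition states, bond by bond. Begin at the atom that carries the group: how long is C9-C6 in each member? In the calculation, C9-C6 at the transition state of the trifluoromethyl member, 1.91 Å, and that bond at the transition state of the 2-furyl member, 1.91 Å, are about the same. Then move across the ring. How long is C8-C4? The optimised structures give this answer: C8-C4 at the transition state of the 2-furyl member, 2.28 Å, is shorter than that bond at the transition state of the trifluoromethyl member, 2.48 Å.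

For a second measure, bond orders are Wiberg bond orders in the IAO basis, at B3LYP-D3(BJ)/def2-SVP. Which of the two new bonds has come further within each member? C9-C6 is further along than C8-C4 at the transition state of the trifluoromethyl member, and at the transition state of the 2-furyl member, C9-C6 is further along than C8-C4. How far have the two come on average? The mean share of their change in bond order that the two forming bonds have made at the transition state of the trifluoromethyl member, 43%, is smaller than that at the transition state of the 2-furyl member, 49%. And how evenly do they change? You find that the synchronicity at the transition state of the trifluoromethyl member, 0.64, is smaller than that at the transition state of the 2-furyl member, 0.78.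

Where on the path does the saddle point sit? The transition state is central in both members. And where does the step end? The reaction energy in electronic energy between the separate, relaxed molecules of the two sides at ωB97M-V/def2-TZVP//B3LYP-D3(BJ)/def2-SVP in the gas phase for the trifluoromethyl member, -15.5 kcal/mol, is lower than that for the 2-furyl member, -6.0 kcal/mol.

Does the C8-C4 distance at the transition state go along with the barrier here?

In this pair the lower barrier in electronic energy above the separated molecules at ωB97M-V/def2-TZVP//B3LYP-D3(BJ)/def2-SVP in the gas phase goes with the longer C8-C4 distance at the transition state.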